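In `C[N+:8](=[CH2:5])[CH-:10]/[CH:3]=[C:6](/c1ccccc1)[CH3:9]>>C[N:8]([CH3:5])/[CH:10]=[CH:3]\[C:6](c1ccccc1)=[CH2:9]`, the bond H9-C5 has to be made and the bond H9-C9 has to be broken. As drawn, from left to right, this step is a [1,6] shift of hydrogen from a methyl group, cis to the dipole on the far carbon of the vinyl group, to the methylene end of a vinyl azomethine ylide, giving an N-methyl-1-aminodiene.

What has to be known about the atoms at either end of that shift? C9 is the methyl carbon on C6, and C6 also bears the phenyl group; C5 is the methylene end on N8. What else changes in the drawing? N8-C5 drops to a single bond, and C6-C3 drops to a single bond. C3-C10 rises to a double bond, and C9-C6 rises to a double bond.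

The drawing stops there, and two questions stay open. How high is the barrier to this shift? And how much of that number belongs to the level of theory? A sceptic wants to know where the structures come from: the saddle point and the minima on both sides were optimised at B3LYP-D3(BJ)/def2-SVP, and every other level here is a single point on those geometries. Unless the sentence names something else, read every energy as electronic energy at B3LYP-D3(BJ)/def2-SVP in the gas phase and every barrier as measured from the reactant at its lowest located minimum.

What does a change of level do to the barrier? Take the level with the related name to begin with: from B3LYP-D3(BJ)/def2-SVP to B3LYP/6-31G(d)//B3LYP-D3(BJ)/def2-SVP the barrier, counted from the reactant at its lowest located minimum, rises by 1.4 kcal/mol; both barriers are in electronic energy in the gas phase. Two levels share the basis set of the geometry's own level. For the first of them, from B3LYP-D3(BJ)/def2-SVP to PBE0-D3(BJ)/def2-SVP//B3LYP-D3(BJ)/def2-SVP the barrier, counted from the reactant at its lowest located minimum, falls by 2.0 kcal/mol; both barriers are in electronic energy in the gas phase. For the second, from B3LYP-D3(BJ)/def2-SVP to ωB97X-D/def2-SVP//B3LYP-D3(BJ)/def2-SVP the barrier, counted from the reactant at its lowest located minimum, falls by 1.5 kcal/mol; both barriers are in electronic energy in the gas phase. One level differs in both name and basis set, and there from B3LYP-D3(BJ)/def2-SVP to M06-2X/6-311+G(d,p)//B3LYP-D3(BJ)/def2-SVP the barrier, counted from the reactant at its lowest located minimum, rises by 1.2 kcal/mol; both barriers are in electronic energy in the gas phase.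

Shifts leave the absolute figures unstated, so what are they? Moving H9 from C9 to C5 costs a 6.2 kcal/mol barrier above the reactant at its lowest located minimum, in electronic energy at B3LYP-D3(BJ)/def2-SVP in the gas phase. The same order of levels then brings a 7.6 kcal/mol barrier above the reactant at its lowest located minimum, in electronic energy at B3LYP/6-31G(d)//B3LYP-D3(BJ)/def2-SVP in the gas phase. Next comes a 4.2 kcal/mol barrier above the reactant at its lowest located minimum, in electronic energy at PBE0-D3(BJ)/def2-SVP//B3LYP-D3(BJ)/def2-SVP in the gas phase. Beside it stands a 4.7 kcal/mol barrier above the reactant at its lowest located minimum, in electronic energy at ωB97X-D/def2-SVP//B3LYP-D3(BJ)/def2-SVP in the gas phase. The series closes with a 7.4 kcal/mol barrier above the reactant at its lowest located minimum, in electronic energy at M06-2X/6-311+G(d,p)//B3LYP-D3(BJ)/def2-SVP in the gas phase.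

One quantity remains to be checked: what energy separates the two ends of the step? The geometry's own level yields a reaction energy that comes to -18.6 kcal/mol between the reactant and the product, each at its lowest located minimum, in electronic energy at B3LYP-D3(BJ)/def2-SVP in the gas phase. The single points, in the same order, begin with a reaction energy that comes to -16.5 kcal/mol between the reactant and the product, each at its lowest located minimum, in electronic energy at B3LYP/6-31G(d)//B3LYP-D3(BJ)/def2-SVP in the gas phase. Then there is a reaction energy that comes to -18.9 kcal/mol between the reactant and the product, each at its lowest located minimum, in electronic energy at PBE0-D3(BJ)/def2-SVP//B3LYP-D3(BJ)/def2-SVP in the gas phase. After that stands a reaction energy that comes to -23.8 kcal/mol between the reactant and the product, each at its lowest located minimum, in electronic energy at ωB97X-D/def2-SVP//B3LYP-D3(BJ)/def2-SVP in the gas phase. The last entry is a reaction energy that comes to -23.0 kcal/mol between the reactant and the product, each at its lowest located minimum, in electronic energy at M06-2X/6-311+G(d,p)//B3LYP-D3(BJ)/def2-SVP in the gas phase.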